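`C1CC12[CH:6]=[CH:5][CH:3]=[CH:4]2.C[C:7](C1CC1)=[S:2]>>C[C@@:7]1(C2CC2)[C@@H:6]2C3(CC3)[C@@H:4]([CH:3]=[CH:5]2)[S:2]1`

`C1CC12[CH:6]=[CH:5][CH:3]=[CH:4]2.C[C:7](c1ccccc1)=[S:2]>>C[C@@:7]1(c2ccccc2)[C@@H:6]2C3(CC3)[C@@H:4]([CH:3]=[CH:5]2)[S:2]1`

Each of the two reactions drawn here, read from left to right, is a hetero-Diels-Alder reaction of a diene with a thiocarbonyl compound.

The cyclopropyl member and the phenyl member start from the same diene, `[CH:5]1=[CH:6]C2([CH:4]=[CH:3]1)CC2`: a cyclopentadiene ring whose one saturated carbon is also part of a cyclopropane ring, which makes it a spiro carbon. In the five-membered ring, C6-C5 and C3-C4 are the two double bonds, C5-C3 is the single bond between them, and the diene's end carbons, C6 and C4, are each bonded to the spiro carbon. The partner in each member is a thioketone: C7 is double-bonded to the sulfur S2 and carries a methyl group.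

The bond changes are the same in the two members. Two bonds form, C6-C7 and C4-S2, and no bond breaks outright. C7-S2 drops to a single bond. In the diene ring, C6-C5 drops to a single bond, C3-C4 drops to a single bond, and C5-C3 rises to a double bond.

One group is changed, and it is attached directly to C7, a reacting atom that gains a bond: a cyclopropyl ring in the cyclopropyl member, a phenyl ring in the phenyl member.

Each product is a bridged bicycle. A new six-membered ring runs through C7, C6, C5, C3, C4 and S2, and the spiro carbon bridges C6 and C4 with its cyclopropane ring intact. C7 ends up as a quaternary carbon bearing the methyl group, the changed group, S2 and C6.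

Which barrier is the lower is said only for gaps over 1.0 kcal/mol; both kinds of energy rest on the geometries computed at B3LYP-D3(BJ)/def2-SVP, and the harmonic frequencies are computed there too; the two barriers have the same kind of zero: the separated molecules; every barrier below is computed at B3LYP-D3(BJ)/def2-SVP in the gas phase; the zero-point-corrected energy is the electronic energy plus the zero-point energy of the harmonic vibrations.

In electronic energy the barrier is 7.6 kcal/mol for the cyclopropyl member and 5.4 kcal/mol for the phenyl member, a gap of 2.2 kcal/mol with the phenyl member as the lower.

The barriers in the zero-point-corrected energy are 9.0 kcal/mol for the cyclopropyl member and 6.5 kcal/mol for the phenyl member: the two lie 2.5 kcal/mol apart, and the phenyl member has the lower barrier.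

The barriers move by +1.4 kcal/mol for the cyclopropyl member and by +1.1 kcal/mol for the phenyl member between electronic energy and the zero-point-corrected energy; the gap between the two, counted as the phenyl member's barrier less the cyclopropyl member's, changes from -2.2 kcal/mol to -2.5 kcal/mol, by 0.3 kcal/mol.

Among 80 counted pairs that 107 reactions of the class form, 1.3 kcal/mol is the median size of a barrier's move and 0.1 kcal/mol that of a gap's; eight of ten gaps move by 0.3 kcal/mol or less; the order that is called in electronic energy, in 57 pairs, stands in the zero-point-corrected energy in 57, is turned round in none and is too close to call in none; this pair is one of those counted.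

When a further pair of the class is taken up, the gap in electronic energy stands for the gap in the zero-point-corrected energy, give or take 0.3 kcal/mol in eight cases of ten; against a gap's 0.1 kcal/mol, a barrier's own median move is 1.3 kcal/mol: twice as much or more; these numbers are on the change of the kind of energy alone, not on how true the harmonic treatment is.

Worked on this pair: a move of 0.3 kcal/mol, within the allowance of 0.3 kcal/mol; the pair's order holds: the phenyl member has the lower barrier in electronic energy and in the zero-point-corrected energy.

How often such an estimate holds was counted on some computed cases of the class; for further cases it may hold less often.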